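How high is the barrier of this step, and how far does the number differ from one level of theory to another?

Let us begin with the structures, because everything else hangs on them. Here is the step as drawn: `C[Si](C)(C)Cc1ccc(-[c:2]2[n:4][s:7][c:1](=O)[o:5]2)o1>>C[Si](C)(C)Cc1ccc([C:2]#[N+:4][S-:7])o1.O=[C:1]=[O:5]`. The five-membered ring on the left runs C2, N4, S7, C1, O5. C2 carries a furan ring, and the other carbon next to the furan oxygen bears a trimethylsilylmethyl group. C1 carries the carbonyl oxygen.

Now compare the two sides. Two bonds break, C2-O5 and S7-C1. C1-O5 rises to a double bond in the carbon dioxide on the right. C2-N4 is drawn as a triple bond in the other product, with S7 at the end of the chain. The step drawn here, read from left to right, is a loss of carbon dioxide from a 1,3,4-oxathiazol-2-one to a nitrile sulfide.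

The saddle point and the minima on both sides were optimised at B3LYP-D3(BJ)/def2-SVP, and every other level here is a single point on those structures. So there are three questions to ask. How high is the saddle point at the level of the geometry? What do the single points give for it? And what separates the two sides of the reaction?

We need a convention for the energies: Barriers are counted from the reactant at its lowest located minimum; unless something else is named they are given in electronic energy, in the gas phase, at B3LYP-D3(BJ)/def2-SVP. The level of the geometry itself gives a barrier of 32.5 kcal/mol in electronic energy above the reactant at its lowest located minimum at B3LYP-D3(BJ)/def2-SVP in the gas phase. The first single point gives a barrier of 37.2 kcal/mol in electronic energy above the reactant at its lowest located minimum at M06-2X/6-311+G(d,p)//B3LYP-D3(BJ)/def2-SVP in the gas phase. The second brings a barrier of 39.7 kcal/mol in electronic energy above the reactant at its lowest located minimum at M06-2X/def2-TZVP//B3LYP-D3(BJ)/def2-SVP in the gas phase. The third brings a barrier of 38.9 kcal/mol in electronic energy above the reactant at its lowest located minimum at ωB97X-D/def2-TZVP//B3LYP-D3(BJ)/def2-SVP in the gas phase.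

Now take the two sides of the reaction, in the same order. The level of the geometry gives a reaction energy in electronic energy between the separate, relaxed molecules of the two sides at B3LYP-D3(BJ)/def2-SVP in the gas phase that comes to 13.6 kcal/mol. The first single point gives a reaction energy in electronic energy between the separate, relaxed molecules of the two sides at M06-2X/6-311+G(d,p)//B3LYP-D3(BJ)/def2-SVP in the gas phase that comes to 15.1 kcal/mol. The second brings a reaction energy in electronic energy between the separate, relaxed molecules of the two sides at M06-2X/def2-TZVP//B3LYP-D3(BJ)/def2-SVP in the gas phase that comes to 17.0 kcal/mol. The third brings a reaction energy in electronic energy between the separate, relaxed molecules of the two sides at ωB97X-D/def2-TZVP//B3LYP-D3(BJ)/def2-SVP in the gas phase that comes to 16.7 kcal/mol.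

That leaves your second question, which we answer by setting each single point beside the level of the geometry. In electronic energy in the gas phase, the change from B3LYP-D3(BJ)/def2-SVP to M06-2X/6-311+G(d,p)//B3LYP-D3(BJ)/def2-SVP raises the barrier, counted from the reactant at its lowest located minimum, by 4.7 kcal/mol. For the second single point, in electronic energy in the gas phase, the change from B3LYP-D3(BJ)/def2-SVP to M06-2X/def2-TZVP//B3LYP-D3(BJ)/def2-SVP raises the barrier, counted from the reactant at its lowest located minimum, by 7.2 kcal/mol. For the third, in electronic energy in the gas phase, the change from B3LYP-D3(BJ)/def2-SVP to ωB97X-D/def2-TZVP//B3LYP-D3(BJ)/def2-SVP raises the barrier, counted from the reactant at its lowest located minimum, by 6.4 kcal/mol.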